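Both paths start from the same two molecules and close a ring between them. One molecule is `CC(=O)[N-:2]/[N+:3](C)=[N:9]/C`, a chain of three nitrogen atoms: N2 carries the acetyl group and the formal negative charge, N3 carries a methyl group and the formal positive charge, and N9 carries the other methyl group. The second molecule is `c1csc([C:4]#[CH:6])c1`, a terminal alkyne: C4 carries the thiophene ring and C6 carries the hydrogen atom.

What do the two paths have in common? On each of them, the end atoms of the nitrogen chain, N2 and N9, each take one alkyne carbon, and N3 stays between them. The new ring holds N2, N3, N9, C4 and C6. N9-N3 drops to a single bond, and C4-C6 drops to a double bond. Each product keeps the acetyl group on N2, the methyl groups on N3 and N9, and the hydrogen atom on C6. No atom of either molecule is lost.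

Where do they part? The fork lies in which nitrogen meets which carbon. On path 2, N9-C4 forms and N2-C6 forms, as in `CC(=O)[N-:2]/[N+:3](C)=[N:9]/C.c1csc([C:4]#[CH:6])c1>>CC(=O)[N:2]1[N:3](C)[N:9](C)[C:4](c2cccs2)=[CH:6]1`. The product is `CC(=O)[N:2]1[CH:6]=[C:4](c2cccs2)[N:9](C)[N:3]1C`, in which the thiophene-bearing carbon is joined to the methylated N9. On path 1, N9-C6 forms and N2-C4 forms, as in `CC(=O)[N-:2]/[N+:3](C)=[N:9]/C.c1csc([C:4]#[CH:6])c1>>CC(=O)[N:2]1[N:3](C)[N:9](C)[CH:6]=[C:4]1c1cccs1`. The product is `CC(=O)[N:2]1[C:4](c2cccs2)=[CH:6][N:9](C)[N:3]1C`, in which the thiophene-bearing carbon is joined to N2, the nitrogen with the acetyl group.

That leaves three open questions. How far have the new bonds come at each transition state? How high does each transition state stand? And what sets the two transition states apart?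

Take path 2, where the reacting atoms form a ring of five atoms at the transition state. The bonds are followed through their orders, and bond orders are Wiberg bond orders in the IAO basis, at B3LYP-D3(BJ)/def2-SVP. Here N9-C4 stands at 26% of its change in bond order at the transition state of path 2, and N2-C6 stands at 35% of its change in bond order. On average the two forming bonds stand at 30% of their change in bond order.

Path 1 pairs the same atoms the other way round. In the calculation, N9-C6 stands at 37% of its change in bond order at the transition state of path 1, and N2-C4 stands at 17% of its change in bond order. On average the two forming bonds stand at 27% of their change in bond order.

Energies come in next, on these terms: unless something else is named, an energy here is an electronic energy at ωB97M-V/def2-TZVP on geometries from B3LYP-D3(BJ)/def2-SVP in the gas phase, and a barrier is counted from the separated molecules. How high do the two transition states stand? From path 2 to path 1 the barrier in electronic energy above the separated molecules at ωB97M-V/def2-TZVP//B3LYP-D3(BJ)/def2-SVP in the gas phase goes up by 3.4 kcal/mol, from 11.4 kcal/mol to 14.8 kcal/mol. On that gap, path 2 is favoured over path 1, of the paths computed.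

What sets the two transition states apart? The opening question is how far the bond making has come overall, and here the mean share of their change in bond order that the two forming bonds have made at the transition state of path 2, 30%, and that at the transition state of path 1, 27%, are about the same.

Do the two new bonds on each path keep pace with each other? For that, the calculation offers a single measure per path: the synchronicity at the transition state of path 2, 0.85, is larger than that at the transition state of path 1, 0.64.

Which of the new bonds trails on path 1? In the optimised structure, at the transition state of path 1, N2-C4 is less advanced than N9-C6.

Where do the saddle points stand between the starting molecules and the rings? The answer covers both: the transition state is early in both paths.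

The two products differ in which nitrogen neighbours the thiophene-bearing carbon. How do they compare in energy? The reaction energy in electronic energy between the separate, relaxed molecules of the two sides at ωB97M-V/def2-TZVP//B3LYP-D3(BJ)/def2-SVP in the gas phase on path 2, -66.8 kcal/mol, is lower than that on path 1, -63.2 kcal/mol.

Each path also has a barrier at the level of the geometries. How do those two stand? The barrier in electronic energy above the separated molecules at B3LYP-D3(BJ)/def2-SVP in the gas phase on path 2, 5.1 kcal/mol, and that on path 1, 5.9 kcal/mol, are about the same.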